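Look at the reaction on the board: `C1CC1[C@@H]1C[C@H:8]2[N:1]=[N:5][C@@H:2]1[CH:7]=[N:6]2>>C1CC1[C@@H]1C[CH:8]=[N:6][CH:7]=[CH:2]1.[N:5]#[N:1]`. What sits on the reacting atoms? C2 carries one hydrogen, N5, C7 and a ring carbon that bears the cyclopropyl group. C8 carries one hydrogen, N1, N6 and a methylene group. C7 carries one hydrogen and N6 carries none, and no atom in these structures bears a formal charge. The cyclopropyl group stands on that neighbour of C2, and its own carbons are outside the reacting atoms.

What does the skeleton look like? C2 and C8 are the two bridgeheads, and three bridges of two atoms each run between them. One is N5 and N1, joined by a double bond. One is C7 and N6, also joined by a double bond. The third is the saturated pair of carbons, the cyclopropyl-bearing carbon and the methylene group.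

Now follow one ring. C2, N5, N1, C8, N6 and C7 make up a six-membered ring of the drawn reactant. What does the right-hand side ask of that ring? The two nitrogens leave as dinitrogen, `[N:5]#[N:1]`. C2-N5 breaks, and N1-C8 breaks. N5-N1 rises to a triple bond. What remains is `[CH:7]1=[CH:2][C@H](C2CC2)C[CH:8]=[N:6]1`, a six-membered ring of five carbons and one nitrogen. In that ring, C2-C7 rises to a double bond and C8-N6 rises to a double bond, while N6-C7 drops to a single bond. Count them, and you have two bonds that break, four that change their order, and none that forms between atoms not already joined. All six bonds of the ring you just followed are on that list. The saturated bridge and the cyclopropyl group stay as drawn, with the methylene group next to C8 and the cyclopropyl-bearing carbon next to C2.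

No structure was relaxed in a solvent: each number there rests on single points at the gas-phase geometries and is set against the gas phase; energies are electronic, at B3LYP-D3(BJ)/def2-SVP, the barrier counted from the minimum at the reactant end of the path; 0.5 kcal/mol or less counts as about the same. The calculation gives this step a barrier of 7.9 kcal/mol in the gas phase. Acetonitrile raises the barrier by 1.9 kcal/mol in the conductor-like model and raises it by 2.4 kcal/mol in SMD. Toluene raises the barrier by 1.1 kcal/mol in the conductor-like model and raises it by 1.2 kcal/mol in SMD. In the conductor-like model the barrier comes out 0.8 kcal/mol higher in acetonitrile than in toluene. By charge is meant the IAO charge. The labelled atoms are the bridgehead carbons C2 and C8, the bridge nitrogens N1 and N5, and C7 and N6 of the other unsaturated bridge: at them C2-N5 and N1-C8 break, N5-N1 rises to a triple bond, C2-C7 and C8-N6 each rise to a double bond, and N6-C7 drops to a single bond. At the transition state the labelled atoms bear about as much charge, signs aside, as at the reactant end of the path. Of every 100 steps computed alike whose labelled atoms bear about as much charge, signs aside, at the transition state, acetonitrile in the conductor-like model lowers the barrier in 54, leaves it about the same in 33 and raises it in 13: this step is one of the 13 with the higher barrier; in SMD acetonitrile raises this step's barrier.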